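When you say the barrier of this step, which number do you mean, if several can be quoted for one saddle point?

Let us start with the bonds, which come straight from the drawing, `CC[N+:9](=[CH2:2])[O-:4].C[C:5]#[C:6]c1ccccn1>>CC[N:9]1[CH2:2][C:5](C)=[C:6](c2ccccn2)[O:4]1`. C2-C5 forms, and O4-C6 forms. C2-N9, drawn double on the left, drops to a single bond. C5-C6 is drawn triple on the left and double on the right. The product is a five-membered ring of N9, C2, C5, C6 and O4, with the ethyl group on N9, the methyl group on C5 and the pyridine ring on C6.

As drawn, from left to right, this step is a 1,3-dipolar cycloaddition of a nitrone to an alkyne.

Now your question, in its parts. One saddle point lies between those two ends, and a barrier is the climb in energy up to it. Which kind of energy is being counted? From which starting point? At which level of theory, on which geometries, and in which medium? Each of these has to be fixed before a figure means anything.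

Here is the convention for what comes next: unless the sentence names something else, read every energy as electronic energy at ωB97M-V/def2-TZVP on geometries from B3LYP-D3(BJ)/def2-SVP in the gas phase and every barrier as measured from the separated molecules. On that footing the calculation gives a barrier of 14.1 kcal/mol at ωB97M-V/def2-TZVP//B3LYP-D3(BJ)/def2-SVP in the gas phase, in electronic energy, above the separated molecules.

Next comes the level of theory. Level after level on the same structures (the saddle point and the minima on both sides, from B3LYP-D3(BJ)/def2-SVP), the barrier in electronic energy above the separated molecules in the gas phase reads 7.5 kcal/mol at B3LYP-D3(BJ)/def2-SVP, 11.1 kcal/mol at M06-2X/6-31G(d), 10.5 kcal/mol at ωB97X-D/def2-SVP and 14.1 kcal/mol at ωB97M-V/def2-TZVP. Those four figures belong to one saddle point.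

Now take the level that made the geometries as the reference. In electronic energy in the gas phase, the change from B3LYP-D3(BJ)/def2-SVP to M06-2X/6-31G(d)//B3LYP-D3(BJ)/def2-SVP raises the barrier, counted from the separated molecules, by 3.6 kcal/mol. The second shift on that reference concerns another functional: in electronic energy in the gas phase, the change from B3LYP-D3(BJ)/def2-SVP to ωB97X-D/def2-SVP//B3LYP-D3(BJ)/def2-SVP raises the barrier, counted from the separated molecules, by 3.0 kcal/mol.

Where does the step lead, once the ring has closed? The ring closes with a -39.6 kcal/mol reaction energy at B3LYP-D3(BJ)/def2-SVP in the gas phase, in electronic energy, between the minima at the two ends of the path. The step ends with a -42.8 kcal/mol reaction energy at ωB97M-V/def2-TZVP//B3LYP-D3(BJ)/def2-SVP in the gas phase, in electronic energy, between the minima at the two ends of the path.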